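Before any number is trusted, what do the drawings alone say? The diene `[CH2:2]=[CH:6][C:7](=[CH2:5])Cl` carries a chlorine on C7, an inner carbon of its four-carbon chain, while its ends C2 and C5 are plain methylene groups. The alkene `[CH2:1]=[C:4](F)C(=O)OC` carries both a fluorine and a methyl ester group on C4, and its other end, C1, is again a methylene group. With labels the step is `Cl[C:7]([CH:6]=[CH2:2])=[CH2:5].COC(=O)[C:4](F)=[CH2:1]>>COC(=O)[C@:4]1(F)[CH2:2][CH:6]=[C:7](Cl)[CH2:5][CH2:1]1`.

Which bonds must change? C2-C4 forms and C5-C1 forms. C2-C6, C7-C5 and C4-C1 each drop to a single bond, and C6-C7 rises to a double bond. The product is a six-membered carbocycle in which C4 keeps its fluorine and its ester group and has become a stereocentre. At the saddle point the reacting atoms form a ring of six atoms, the diene is s-cis and the approach is endo. That geometry, like those of the minima on both sides, was optimised at B3LYP-D3(BJ)/def2-SVP in the gas phase; the other levels are single points on these structures.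

A barrier means nothing until its convention is fixed. Here barriers are counted from the separated molecules; unless something else is named they are given in electronic energy, in the gas phase, at B3LYP-D3(BJ)/def2-SVP.

What has to be known next? How far does the barrier of this one step depend on the level that evaluates it? And what does the same question give for the reaction energy?

The shifts are taken one level at a time. For the second of the three levels, going from B3LYP-D3(BJ)/def2-SVP to M06-2X/6-31G(d)//B3LYP-D3(BJ)/def2-SVP, in electronic energy in the gas phase, raises the barrier, counted from the separated molecules, by 3.0 kcal/mol. For the third, going from B3LYP-D3(BJ)/def2-SVP to ωB97X-D/def2-TZVP//B3LYP-D3(BJ)/def2-SVP, in electronic energy in the gas phase, raises the barrier, counted from the separated molecules, by 8.0 kcal/mol.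

How high, then, is the barrier itself in each case? In the same order of levels, keeping the structures of the saddle point and of the minima on both sides as B3LYP-D3(BJ)/def2-SVP gave them, the barrier in electronic energy above the separated molecules in the gas phase is 11.2 kcal/mol at B3LYP-D3(BJ)/def2-SVP, 14.2 kcal/mol at M06-2X/6-31G(d) and 19.2 kcal/mol at ωB97X-D/def2-TZVP.

The reaction energy remains to be asked about. The geometry's own level yields a -48.7 kcal/mol reaction energy in electronic energy between the separate, relaxed molecules of the two sides at B3LYP-D3(BJ)/def2-SVP in the gas phase. The second level returns a -54.8 kcal/mol reaction energy in electronic energy between the separate, relaxed molecules of the two sides at M06-2X/6-31G(d)//B3LYP-D3(BJ)/def2-SVP in the gas phase. From the third level comes a -49.5 kcal/mol reaction energy in electronic energy between the separate, relaxed molecules of the two sides at ωB97X-D/def2-TZVP//B3LYP-D3(BJ)/def2-SVP in the gas phase.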